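Groups at the reacting atoms, straight off the drawing: `C=C/[CH:1]=[N+:7](\C)[CH2-:6].CO[CH:9]=[CH2:3]>>C=C[C@H:1]1[N:7](C)[CH2:6][C@H:9](OC)[CH2:3]1`. The step drawn here, read from left to right, is a 1,3-dipolar cycloaddition of an azomethine ylide to an alkene. In the ylide, C1 carries a vinyl group and one hydrogen and is double-bonded to N7. N7 carries a methyl group and the formal positive charge. C6, the other neighbour of N7, is a methylene carbon with the formal negative charge. In the alkene, C9 carries a methoxy group and one hydrogen, and C3 is the unsubstituted methylene end. Two bonds form: C1-C3 joins the vinyl-bearing carbon of the ylide to the methylene end of the alkene, and C6-C9 joins the methylene carbon of the ylide to the methoxy-bearing carbon. C1-N7 drops to a single bond. C3-C9 drops to a single bond as well. New in the product is a saturated five-membered ring of C1, C3, C9, C6 and N7, with a neutral N7 and stereocentres at C1 and C9. One level throughout, B3LYP-D3(BJ)/def2-SVP, gas phase, geometries and harmonic frequencies included; in this class two molecules meet at the saddle point; each barrier is taken from the separated molecules. A barrier with zero-point energy is the electronic barrier plus the change in the energy that vibrations retain at absolute zero. In electronic energy the barrier is 2.4 kcal/mol, with zero-point energy 3.6 kcal/mol: this step's correction comes to +1.2 kcal/mol. 62 steps counted for the class: a median correction of +1.6 kcal/mol, four in five between +1.2 kcal/mol and +1.8 kcal/mol; this step's correction lies at the lower end of that range. With 1.6 kcal/mol added, the electronic barrier met the barrier with zero-point energy within 0.4 kcal/mol in at least four of five counted steps; the same serves for a further step of the class. This step's own sum, 4.0 kcal/mol, misses the computed 3.6 kcal/mol by 0.4 kcal/mol: inside the margin.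

How often such an estimate holds was counted on some computed cases of the class; for further cases it may hold less often.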